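The drawing of the step, `CC(=O)N(C)[C:4](=[CH2:6])[CH2:8][Se@:2](C)=[O:3]>>CC(=O)N(C)[C:4]([CH2:6][O:3][Se:2]C)=[CH2:8]`, puts a nitrogen on C4, and that nitrogen also bears a methyl group and an acetyl group. C4 is the middle carbon of a three-carbon unit: a double bond joins it to the methylene end C6, and a single bond joins it to the methylene carbon C8, which bears Se2. As drawn, from left to right, this step is a [2,3]-sigmatropic rearrangement of an allylic sulfoxide or selenoxide (the Mislow-Evans type). In the reactant, an allylic selenoxide, Se2 carries a methyl group, is doubly bonded to O3 and is drawn as a stereocentre. The product holds the same atoms and is an isomer of the reactant. In it, O3 stands between C6 and Se2, and Se2 has two single bonds, one to O3 and one to its methyl group, with no stereocentre drawn. New on the product side is C6-O3. Gone from it is C8-Se2. C4-C8 rises to a double bond, and C8, bonded to selenium in the reactant, is now the methylene end of the alkene. C6-C4 drops to a single bond, and C6 is now a methylene carbon bonded to oxygen. Se2-O3 drops to a single bond. The comparison is of electronic energies in the gas phase; the two levels differ in how the energy is computed, not in the structures: the geometries are those of B3LYP-D3(BJ)/def2-SVP; a reaction energy is the difference between the reactant and the product, each at its lowest located minimum. At B3LYP-D3(BJ)/def2-SVP this step's reaction energy is -14.9 kcal/mol; at ωB97M-V/def2-TZVP it is -11.8 kcal/mol; the shift is +3.1 kcal/mol. In this class, with 191 steps counted, the shift has its median at +8.4 kcal/mol; +2.1 kcal/mol to +10.9 kcal/mol holds eight of ten; this step is among those counted and lies inside that span. On a further step of the class, add 8.4 kcal/mol to its reaction energy at B3LYP-D3(BJ)/def2-SVP to estimate the one at ωB97M-V/def2-TZVP, give or take 6.3 kcal/mol, that span's farthest reach from its median; what the margin covers is the shift's spread among the counted steps, not the error of either level; 6.3 kcal/mol of margin on a median of 8.4 kcal/mol is more than half: what carries to a further step is the direction of the shift more than its size. This step by the rule: -14.9 kcal/mol plus 8.4 kcal/mol comes to -6.5 kcal/mol; at ωB97M-V/def2-TZVP the calculation gives -11.8 kcal/mol; the difference, 5.3 kcal/mol, is inside the margin; taken over unchanged, the value at B3LYP-D3(BJ)/def2-SVP would lie 3.1 kcal/mol from the one at ωB97M-V/def2-TZVP: closer than the rule's estimate.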